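`CC/[C:3](=[N:1]\C)[O:8][c:4]1ccccc1>>CC[C:3]([N:1](C)[c:4]1ccccc1)=[O:8]`

`C/[N:1]=[C:3](\c1ccc(F)cc1)[O:8][c:4]1ccccc1>>C[N:1]([C:3](c1ccc(F)cc1)=[O:8])[c:4]1ccccc1`

The two reactions drawn here belong to one class: read from left to right, each is a Chapman rearrangement.

The single change between the two structures is the group on C3: the ethyl member carries an ethyl group there, and the 4-fluorophenyl member carries a benzene ring with a fluorine atom at the para position to C3. Everything else in the two reactants is drawn alike. Each reactant is an aryl imidate. C3 has a double bond to N1 and a single bond to O8, N1 bears a methyl group, and O8 bears an unsubstituted phenyl ring through its ring carbon C4.

In both reactions that phenyl ring shifts from oxygen to nitrogen. The C4-N1 bond forms and the C4-O8 bond breaks. C3-N1 drops to a single bond and O8-C3 rises to a double bond.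

The varied group stands directly on C3. That carbon is an end of neither the bond that forms nor the bond that breaks, but it is joined to both N1 and O8, the atoms that do carry those bonds. The varied group keeps all of its own bonds throughout.

The products are tertiary amides with C3 as the carbonyl carbon and with methyl and phenyl on N1. The ethyl member gives a propanamide, and the 4-fluorophenyl member gives a benzamide with its fluorine atom para to C3.

Both media are asked on one set of geometries, optimised in the gas phase; all barriers here are electronic energies from one level, B3LYP-D3(BJ)/def2-SVP; both members' barriers are counted from the reactant at its lowest located minimum; two barriers that lie 1.0 kcal/mol or less apart count as too close to call.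

The ethyl member comes to a barrier of 40.5 kcal/mol in the gas phase, the 4-fluorophenyl member to one of 39.4 kcal/mol; between the two lies a gap of 1.1 kcal/mol, the 4-fluorophenyl member being the lower.

In a conductor-like polarizable continuum model of toluene one finds a barrier of 39.3 kcal/mol for the ethyl member and of 38.6 kcal/mol for the 4-fluorophenyl member; with 0.7 kcal/mol between the two, the barriers are too close to call.

From the gas phase to the conductor-like model of toluene the ethyl member's barrier moves by -1.2 kcal/mol and the 4-fluorophenyl member's by -0.8 kcal/mol; with its sign, as the 4-fluorophenyl member's barrier less the ethyl member's, the gap reads -1.1 kcal/mol and then -0.7 kcal/mol: a move of 0.4 kcal/mol.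

Taking the counted pairs of the class together, 178 pairs of 132 reactions, barriers move by 1.1 kcal/mol in the median, gaps by 0.4 kcal/mol, each taken without its sign; in eight of ten pairs the gap moves by 0.8 kcal/mol at most; 99 of the pairs have a gap that is called in the gas phase: in the conductor-like model of toluene the order is kept in 85 of these, turned round in none and too close to call in 14; this pair is among those counted.

With a further pair of the class in view, the estimate of the gap in the conductor-like model of toluene is the gap in the gas phase, to within 0.8 kcal/mol in eight cases of ten; the barriers themselves move at least twice as far: 1.1 kcal/mol in the median against 0.4 kcal/mol; what is counted is how the change of medium carries through a pair, not the error of the continuum model.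

Here the gap moves by 0.4 kcal/mol and so lies within the 0.8 kcal/mol that eight of ten keep; the pair's order, called in the gas phase, comes too close to call in the conductor-like model of toluene.

How often such an estimate holds was counted on some computed cases of the class; for further cases it may hold less often.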